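`N#CC/[CH:5]=[CH:3]/[CH2:2][B:7](Cl)Cl>>N#CC[C@H:5]([CH:3]=[CH2:2])[B:7](Cl)Cl`

`Fc1ccc(/[CH:5]=[CH:3]/[CH2:2][B:7](Cl)Cl)cc1>>Fc1ccc([C@@H:5]([CH:3]=[CH2:2])[B:7](Cl)Cl)cc1`

The two reactions shown share their class: either one, taken from left to right as drawn, is a 1,3-borotropic shift of an allylboron compound.

One change between the two structures: the group on C5, a cyanomethyl group in the cyanomethyl member and a 4-fluorophenyl group in the 4-fluorophenyl member. Left-hand side, both members: an allylboron compound, with B7 and its two chlorines on the methylene carbon C2, C2 bonded to C3, and a double bond between C3 and C5. Right-hand side, both members: an isomer of that compound, with B7 on C5, C5 now a stereocentre, and C2 the methylene end of a terminal alkene. Bond changes, the same for both members: B7-C5 is the new bond and B7-C2 breaks. C3-C5 drops to a single bond, and C2-C3 rises to a double bond. The varied group stands directly on C5, on both sides, so it is on an atom whose bonds change. In the cyanomethyl member, the group's methylene carbon is the one bonded to C5, and the cyano group hangs on that carbon. In the 4-fluorophenyl member, a ring carbon is bonded to C5, and the fluorine is para to that ring carbon.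

Reaction energies are ranked with their signs, the more negative being the lower, and not ranked at 1.0 kcal/mol or less apart; what is compared throughout is the reaction energy at B3LYP-D3(BJ)/def2-SVP in the gas phase; for both members the reaction energy is taken between the reactant and the product, each at its lowest located minimum, right-hand side less left-hand side; reactants and products keep the structures optimised at B3LYP-D3(BJ)/def2-SVP, where their harmonic frequencies are computed as well; each free energy is that of ideal gases at 1 atm and 298.15 K.

For the reaction energy in electronic energy the calculation returns 1.7 kcal/mol for the cyanomethyl member and 6.1 kcal/mol for the 4-fluorophenyl member, so that the cyanomethyl member lies 4.4 kcal/mol lower.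

In free energy, 2.8 kcal/mol is computed as the reaction energy of the cyanomethyl member, 5.9 kcal/mol as that of the 4-fluorophenyl member, so that the cyanomethyl member lies 3.1 kcal/mol lower.

The difference, the 4-fluorophenyl member's reaction energy less the cyanomethyl member's, is what a formal exchange would cost or give: the 4-fluorophenyl member's reaction forwards together with the cyanomethyl member's backwards.

On going from electronic energy to free energy the reaction energy of the cyanomethyl member shifts by +1.1 kcal/mol, the one of the 4-fluorophenyl member by -0.2 kcal/mol; the difference between the two changes by 1.3 kcal/mol, from +4.4 kcal/mol to +3.1 kcal/mol.

In this class, where 128 pairs of 93 reactions are counted, a reaction energy shifts by 0.7 kcal/mol in the median, a difference by 1.3 kcal/mol (sizes only); eight in ten differences change by 2.0 kcal/mol at most; of 103 pairs with a lower member in electronic energy, that member is still the lower in free energy in 96, the other one in none, and the call is too close in 7; the pairs counted for the class include this pair.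

For a pair of the class that was not counted, the difference in free energy can be put equal to the one in electronic energy, a rule that is off by 2.0 kcal/mol or less eight times out of ten; of the 103 ranked pairs the ranking survives in 96; here the difference is no steadier than a single reaction energy, whose median shift is 0.7 kcal/mol against 1.3 kcal/mol; what is measured is the change of the kind of energy, not the error of the harmonic treatment.

Held against that rule, this pair's difference changes by 1.3 kcal/mol, within the rule's 2.0 kcal/mol; the cyanomethyl member stays the lower member, in electronic energy and in free energy.

How often such an estimate holds was counted on some computed cases of the class; for further cases it may hold less often.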